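On both sides of this step the same atoms stay bonded in the same order: the sulfonyl group, its nitrogen, the chloropyridazine ring, the benzene ring and the saturated ring fused to it all keep every bond they began with.

`c12c(cc(S(=O)(Nc3ccc(nn3)Cl)=O)cc2)[CH2:3][N:6]([C:4](=[O:5])[C:1](F)(F)F)[CH2:2]C1`

No bond forms or breaks: this is a turn about the bond from carbon to nitrogen in a tertiary amide. The moving part is C4-N6, which joins the carbonyl carbon C4 to the ring nitrogen N6. C4 also carries O5 and the trifluoromethyl carbon C1, while N6 carries the ring methylenes C2 and C3. C3 is bonded directly to the benzene ring, and C2 reaches that ring through one further methylene. The origin of the energies and coordinates is a neural network potential named OrbMol v2.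

The forecaster reasoned that turning C4-N6 would break the overlap between the nitrogen lone pair and the carbonyl, leaving the barrier mostly a matter of lost resonance, with N6 pyramidalising and the axis lengthening towards a single bond at the saddle. The forecaster judged that the trifluoromethyl group, by making the carbonyl strongly electron-poor, would draw harder on the lone pair and strengthen the conjugation of the planar form. Against this, the forecaster weighed the crowding of whichever ring methylene sat beside that bulky group, which would raise the starting form and give back part of the gain, and settled on a barrier slightly above that of an ordinary dialkyl acetamide. The ring tied C2 and C3 back, and neither carried a substituent, so the forecaster took the two rotamers to differ only in which methylene faced O5 and to lie almost level, with the direction of travel hardly biasing the barrier. The sulfonamide and the chloropyridazine seemed too remote to matter much. With nothing around the molecule to stabilise its polar planar form, the forecaster thought the barrier would stay moderate.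

The potential aims to copy ωB97M-V in def2-TZVPD. The calculation follows the carbonyl group as it turns about C4-N6, with the benzene ring and the sulfonyl group bonded as drawn throughout. C2 and C3 trade places: C2 is on the side of O5 at the outset, C3 at the finish. The torsion angle O5-C4-N6-C2 goes from about 5° at the outset to 62° at the top and to about 180° at the finish. At the top the dihedral angle O5-C4-N6-C3 comes to -62°; it is about 165° at the outset and about -5° at the finish. At the top both groups on N6 lean toward O5, one on each face of the carbonyl plane. The total of the bond angles around N6 goes from 357° at the outset to about 335° at the top and to 360° at the finish. At the top C4-N6 stands at 1.42 Å; it is 1.35 Å at the outset and 1.35 Å at the finish. At the top C4-O5 stands at 1.19 Å; it is 1.21 Å at the outset and 1.21 Å at the finish. At the top C4-C1 is 1.54 Å; it is 1.55 Å at the outset and 1.55 Å at the finish. For the axis at the transition state the guess stood at 1.44 Å, 0.02 Å too long.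

The scale is gas-phase electronic energy, from the starting minimum. The end minus the start comes to 0.0 kcal/mol, and the two count as level. This turn has a 16.2 kcal/mol barrier. A single initial conformer lies behind the barrier. The guess of 17.0 kcal/mol for the barrier proved 0.8 kcal/mol too high. Just one of the two ways over the top was followed.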